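The bonds at stake in `C[C@H](C1OCCO1)[CH:6]=[O+:3][BH3-:7]>>C[C@H](C1OCCO1)[CH2:6][O:3][BH2:7]` are H7-C6, which forms, and B7-H7, which breaks. As drawn, from left to right, this step is a hydride shift from boron to carbon in the Lewis adduct of a borane and a carbonyl compound. The atom H7 starts on boron and ends on carbon, and C6 carries one hydrogen on the left of the arrow and two on the right. On the left, C6 is drawn doubly bonded to O3, with a formal positive charge on O3 and a formal negative charge on B7. On the right, C6-O3 drops to a single bond and both formal charges are gone. O3 is bonded to B7 on both sides of the arrow. The rest of the molecule is drawn alike on both sides, including the stereocentre with its methyl group and the ring of five atoms with its two oxygens.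

How high is the saddle point between these two structures? What becomes of that height when another method evaluates the energy on the same geometries, and what becomes of it in a continuum solvent? Where does the step lead?

Any such height needs stated terms. Barriers are counted from the reactant at its lowest located minimum; unless something else is named they are given in electronic energy, in the gas phase, at ωB97M-V/def2-TZVP//B3LYP-D3(BJ)/def2-SVP. The calculation finds a 14.7 kcal/mol barrier in electronic energy above the reactant at its lowest located minimum at ωB97M-V/def2-TZVP//B3LYP-D3(BJ)/def2-SVP in the gas phase. That is one number for one saddle point, and the same structures carry others.

The geometries now stay fixed and only the energy evaluation changes. On the geometries optimised at B3LYP-D3(BJ)/def2-SVP, the saddle point's and those of the minima on both sides, the barrier in electronic energy above the reactant at its lowest located minimum in the gas phase comes to 15.7 kcal/mol at B3LYP-D3(BJ)/def2-SVP, 15.3 kcal/mol at ωB97X-D/def2-SVP, 14.7 kcal/mol at ωB97X-D/def2-TZVP and 14.7 kcal/mol at ωB97M-V/def2-TZVP. Set against the level that supplied the geometries, going from B3LYP-D3(BJ)/def2-SVP to ωB97X-D/def2-SVP//B3LYP-D3(BJ)/def2-SVP, in electronic energy in the gas phase, moves the barrier, counted from the reactant at its lowest located minimum, by 0.4 kcal/mol, which counts as about the same. For the third of those levels, going from B3LYP-D3(BJ)/def2-SVP to ωB97X-D/def2-TZVP//B3LYP-D3(BJ)/def2-SVP, in electronic energy in the gas phase, moves the barrier, counted from the reactant at its lowest located minimum, by 1.0 kcal/mol, which counts as about the same.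

The last thing varied is the surroundings of the molecule, with two solvents, each in two continuum models. For the first solvent, going from the gas phase to a conductor-like polarizable continuum model of acetonitrile at B3LYP-D3(BJ)/def2-SVP, in electronic energy, raises the barrier, counted from the reactant at its lowest located minimum, by 2.9 kcal/mol; going from the gas phase to the SMD (solvation model based on density) continuum model of acetonitrile at B3LYP-D3(BJ)/def2-SVP, in electronic energy, raises the barrier, counted from the reactant at its lowest located minimum, by 3.4 kcal/mol. For the second solvent, going from the gas phase to a conductor-like polarizable continuum model of toluene at B3LYP-D3(BJ)/def2-SVP, in electronic energy, raises the barrier, counted from the reactant at its lowest located minimum, by 1.6 kcal/mol; going from the gas phase to the SMD (solvation model based on density) continuum model of toluene at B3LYP-D3(BJ)/def2-SVP, in electronic energy, raises the barrier, counted from the reactant at its lowest located minimum, by 1.7 kcal/mol.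

There remains the end of the path, where the former H7 sits on C6. The step has a reaction energy in electronic energy between the minima at the two ends of the path at B3LYP-D3(BJ)/def2-SVP in the gas phase that comes to -36.9 kcal/mol. The path shows a reaction energy in electronic energy between the minima at the two ends of the path at ωB97M-V/def2-TZVP//B3LYP-D3(BJ)/def2-SVP in the gas phase that comes to -37.3 kcal/mol.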